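`C[C@@H:3]1[N:5]=[N:9][CH2:2][CH:4]=[C:6]1Cl>>C/[CH:3]=[C:6](\Cl)[CH:4]=[CH2:2].[N:5]#[N:9]`

`C[Si](C)(C)O[C:6]1=[CH:4][CH2:2][N:9]=[N:5][C@H:3]1C>>C[Si](C)(C)O/[C:6](=[CH:3]\C)[CH:4]=[CH2:2].[N:5]#[N:9]`

As drawn, from left to right, either reaction is a retro-Diels-Alder loss of dinitrogen from a 3,6-dihydropyridazine to a diene.

The single change between the two structures is the group on C6: a chlorine atom in the chloro member, and a trimethylsiloxy group, bound through its oxygen, in the trimethylsiloxy member. The rest of each drawing is common to both. Each reactant is a six-membered ring that holds two adjacent nitrogen atoms joined by a double bond, and one carbon-carbon double bond. Around the ring run C3, N5, N9, C2, C4 and C6. C3 carries a methyl group and one hydrogen, C2 is a methylene carbon, and C4 carries one hydrogen. In both members C3-N5 and C2-N9 break, and no new bond joins atoms that were apart. C3-C6 rises to a double bond, C4-C2 rises to a double bond, and C6-C4 drops to a single bond. N9-N5 becomes a triple bond. C6 is an end of neither breaking bond: it stands next to C3, one of the atoms that gives up a bond to nitrogen. The products are dinitrogen, from N5 and N9, and an open-chain diene running C2, C4, C6, C3, with the methyl group on C3 and the varied group still on C6.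

The level and the medium stay the same throughout: B3LYP-D3(BJ)/def2-SVP, in the gas phase; the geometries come from B3LYP-D3(BJ)/def2-SVP for both kinds of energy, the harmonic frequencies from the same level; which barrier is the lower is said only for gaps over 1.0 kcal/mol; the two barriers have the same kind of zero: the reactant at its lowest located minimum; to get the zero-point-corrected energy, the harmonic vibrations' zero-point energy is added to the electronic energy.

The barriers in electronic energy are 8.3 kcal/mol for the chloro member and 9.2 kcal/mol for the trimethylsiloxy member: the two lie 0.9 kcal/mol apart, too close to call.

The chloro member's barrier stands at 6.3 kcal/mol and the trimethylsiloxy member's at 7.4 kcal/mol in the zero-point-corrected energy; the chloro member's is the lower by 1.1 kcal/mol.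

The barriers move by -2.0 kcal/mol for the chloro member and by -1.8 kcal/mol for the trimethylsiloxy member between electronic energy and the zero-point-corrected energy; with its sign, as the trimethylsiloxy member's barrier less the chloro member's, the gap reads +0.9 kcal/mol and then +1.1 kcal/mol: a move of 0.2 kcal/mol.

Across 315 counted pairs of 253 reactions in this class, barriers move by 1.8 kcal/mol in the median, gaps by 0.1 kcal/mol, each taken without its sign; in eight of ten pairs the gap moves by 0.3 kcal/mol at most; among the 144 pairs with a called gap in electronic energy the order is the same in the zero-point-corrected energy for 131, the other way round for none and too close to call for 13; this pair is among those counted.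

When a further pair of the class is taken up, the gap in the zero-point-corrected energy is estimated as the gap in electronic energy, plus or minus 0.3 kcal/mol in eight cases of ten; the barriers themselves move at least twice as far: 1.8 kcal/mol in the median against 0.1 kcal/mol; the 0.3 kcal/mol comes from the spread of the gaps' moves and says nothing of the error of the harmonic treatment.

Worked on this pair: a move of 0.2 kcal/mol, within the allowance of 0.3 kcal/mol; and an order that cannot be called in electronic energy is called in the zero-point-corrected energy: the lower barrier is the chloro member's.

How often such an estimate holds was counted on some computed cases of the class; for further cases it may hold less often.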